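Look with the forecaster at the structures, and your eye goes straight to the sulfur and to the carbon that bears the chlorine: `Cc1ccc(C[S:3]C)cc1.C[CH2:2][Cl:1]>>Cc1ccc(C[S@+:3](C)[CH2:2]C)cc1.[Cl-:1]`.

As drawn, from left to right, this step is a bimolecular alkylation of a sulfide by an alkyl halide to a sulfonium salt.

Partner A is `C[S:3]Cc1ccc(C)cc1`, which bears S3, and partner B is `C[CH2:2][Cl:1]`, which bears Cl1 and C2.

Read the drawing with care before you reason. In partner A, S3 joins a methyl group to a benzylic methylene, and the ring carries a second methyl group opposite that methylene. In partner B, C2 is a methylene that carries Cl1 and a methyl group. On the right, S3 bears three carbon groups and a formal positive charge, and Cl1 stands alone as the chloride anion. S3-C2 is the new bond, and C2-Cl1 breaks.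

What would you say with nothing but these drawings in front of you? The forecaster reasoned that the lone pair on S3 would act as a soft nucleophile and attack C2 from the back. The forecaster thought that the methyl group on C2 would get in the way of that attack only mildly. It judged chloride a moderate leaving group. What about the height of the climb? The forecaster reasoned that two neutral partners must separate charge on their way to a cation and an anion. It assumed that the cost of bringing the two molecules together was partly paid already in the complex. It argued that the climb should come mainly from stretching the bond to chlorine while the bond to sulfur was still incomplete, and it guessed a height on those grounds. And the lengths? The forecaster expected the carbon-chlorine bond to be clearly stretched at the transition state, and it expected the sulfur-carbon contact to exceed a normal single bond by a similar margin. The forecaster reasoned that the solvent would largely compensate for the separating charge. It concluded that the bonding should be roughly symmetric, with a central transition state close to the midpoint.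

Now open the calculation, and begin with the bond to chlorine. The path starts from a C2-Cl1 distance of 1.84 Å at the reactant end of the path. The optimised structure then shows a C2-Cl1 distance of 2.42 Å at the transition state.

The forecast of 2.32 Å for C2-Cl1 is 0.10 Å shorter than the calculated value and counts as a hit.

Turn to the bond to sulfur. Here the saddle point has an S3-C2 distance of 2.52 Å.

The forecast of 2.42 Å for S3-C2 is 0.10 Å shorter than the calculated value and counts as a hit.

The sulfonium salt then carries an S3-C2 distance of 1.83 Å at the product end of the path.

How high is the climb? The level is ωB97M-V/def2-TZVP//B3LYP-D3(BJ)/ma-def2-SVP (with p functions on hydrogen) in a conductor-like polarizable continuum model of acetonitrile and the energies are given in free energy (harmonic, 1 M), unless something else is named; a barrier is counted from the complex of the two partners; the geometries were optimised in that medium too. Two figures deserve your attention here. The calculation offers a barrier in electronic energy above the separated molecules at B3LYP-D3(BJ)/ma-def2-SVP (with p functions on hydrogen) in a conductor-like polarizable continuum model of acetonitrile that comes to 13.7 kcal/mol. The second figure comes out as a barrier in free energy (harmonic, 1 M) above the complex of the two partners at ωB97M-V/def2-TZVP//B3LYP-D3(BJ)/ma-def2-SVP (with p functions on hydrogen) in a conductor-like polarizable continuum model of acetonitrile that comes to 25.3 kcal/mol.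

The blind forecast of 24.5 kcal/mol for the barrier in free energy (harmonic, 1 M) above the complex of the two partners at ωB97M-V/def2-TZVP//B3LYP-D3(BJ)/ma-def2-SVP (with p functions on hydrogen) in a conductor-like polarizable continuum model of acetonitrile lies 0.8 kcal/mol under the calculated value and counts as a hit.

Which partner pays for reaching the saddle point? The electronic distortion energy of partner A at B3LYP-D3(BJ)/ma-def2-SVP (with p functions on hydrogen) in a conductor-like polarizable continuum model of acetonitrile, 0.1 kcal/mol, is smaller than that of partner B, 24.1 kcal/mol. Against those costs stands an electronic interaction energy of -10.6 kcal/mol between the two distorted partners at the transition state at B3LYP-D3(BJ)/ma-def2-SVP (with p functions on hydrogen) in a conductor-like polarizable continuum model of acetonitrile. And where does the step end? It closes with a reaction energy of -4.2 kcal/mol in free energy (harmonic, 1 M) between the minima at the two ends of the path at ωB97M-V/def2-TZVP//B3LYP-D3(BJ)/ma-def2-SVP (with p functions on hydrogen) in a conductor-like polarizable continuum model of acetonitrile.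

Now for the electrons. The charges are IAO charges and the bond orders are of Wiberg's kind, in the IAO basis, at B3LYP-D3(BJ)/ma-def2-SVP (with p functions on hydrogen). At the saddle point the calculation shows a bond order of 0.37 for S3-C2 at the transition state and a bond order of 0.41 for C2-Cl1. Next, walk along the atoms one at a time. For the sulfur, compare a charge of 0.03 e on S3 at the reactant end of the path with a charge of 0.25 e on S3 at the transition state. For the carbon under attack, compare a charge of -0.18 e on C2 at the reactant end of the path with a charge of -0.09 e on C2 at the transition state. For the chlorine, compare a charge of -0.19 e on Cl1 at the reactant end of the path with a charge of -0.68 e on Cl1 at the transition state.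

What does the path look like as a whole? Along the path the bonds change in one stage. How far has each bond come at the top? S3-C2 has made 39% of its change in bond order at the transition state, and C2-Cl1 has made 57% of its change in bond order. On average the two forming and breaking bonds stand at 48% of their change in bond order, and the calculation pairs this with a synchronicity of 0.81 at the transition state. So where on the path does the saddle point stand?

The blind forecast that the transition state would be central holds: this is a central transition state.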